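`F[C:3]F.O=[N+]([O-])c1ccc([C:2]#[C:8]C(F)(F)F)cc1`

Two fluorine atoms on C3, an aryl ring on C2 and a trifluoromethyl group on C8: these are the groups at the reacting atoms in `F[C:3]F.O=[N+]([O-])c1ccc([C:2]#[C:8]C(F)(F)F)cc1>>O=[N+]([O-])c1ccc([C:2]2=[C:8](C(F)(F)F)[C:3]2(F)F)cc1`. The step drawn here, read from left to right, is an addition of a singlet carbene to an alkyne (a cyclopropene forms).

What are the two molecules on the left? The carbene `F[C:3]F` is one carbon atom, C3, bonded to two fluorine atoms and to nothing else. The alkyne `O=[N+]([O-])c1ccc([C:2]#[C:8]C(F)(F)F)cc1` has its triple bond between C2 and C8, and neither of these carbons bears a hydrogen atom.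

What is the aryl ring? It is a benzene ring with two substituents: the alkyne carbon C2 on one ring carbon and a nitro group in the para position to it. The nitro group is drawn with a positive charge on nitrogen and a negative charge on one oxygen atom, and the molecule as a whole is neutral.

What stands on the right? There is one molecule, `O=[N+]([O-])c1ccc(C2=C(C(F)(F)F)C2(F)F)cc1`, and every atom of the left side stands in it. It holds a three-membered ring of carbon atoms beside its benzene ring.

Which bonds are new, and which are gone? C3-C2 and C3-C8 are the new bonds, and both end at the former carbene carbon. No bond is gone outright: C2-C8, drawn triple on the left, is drawn double on the right.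

What surrounds each reacting atom in the product? C3 has four single bonds, two to fluorine and two to the ring carbons. C2 and C8 are the doubly bonded ring atoms, each with one substituent outside the ring.

Each reaction energy is taken between the separate, relaxed molecules of the two sides; both levels are run on one set of geometries, from B3LYP-D3(BJ)/def2-SVP; the energies are electronic, in the gas phase. This step's reaction energy reads -57.9 kcal/mol at B3LYP-D3(BJ)/def2-SVP and -49.9 kcal/mol at B3LYP-D3(BJ)/def2-TZVP: a shift of +8.0 kcal/mol. Among the 239 steps counted for this class, the median shift is +8.1 kcal/mol and eight of ten fall between +6.8 kcal/mol and +9.2 kcal/mol; among those counted, this step lies inside that span. Given a further step of the class, add 8.1 kcal/mol to the value at B3LYP-D3(BJ)/def2-SVP, and the result estimates its reaction energy at B3LYP-D3(BJ)/def2-TZVP, with a margin of 1.3 kcal/mol, that span's farthest reach from its median; the margin tells how well the one level can stand in for the other in this class, not how accurate either is. For this step the rule yields -57.9 kcal/mol plus 8.1 kcal/mol, that is -49.8 kcal/mol, against -49.9 kcal/mol at B3LYP-D3(BJ)/def2-TZVP; 0.1 kcal/mol apart, inside the margin.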